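How close can someone get to the barrier and the transition state of this reaction from the structures alone?

Start with what the forecaster could see, and what not. It could see the structures, the bonds that change, the level and the medium; it could see no number of the calculation. Here is the step as drawn: `Cl/[CH:9]=[CH:2]/[CH:8]=[CH2:6].Brc1ccc(C[CH:4]=[O:3])cc1>>Cl[C@@H:9]1[CH:2]=[CH:8][CH2:6][C@H:4](Cc2ccc(Br)cc2)[O:3]1`. As drawn, from left to right, this step is a hetero-Diels-Alder reaction of a diene with a heterodienophile. Partner A is `[CH2:6]=[CH:8]/[CH:2]=[CH:9]/Cl`, which bears C2, C6, C8 and C9, and partner B is `[O:3]=[CH:4]Cc1ccc(Br)cc1`, which bears O3 and C4.

Read the drawing slowly. C6 is the methylene end of partner A, and C9 at the other end carries the chlorine. C4 is the aldehyde carbon of partner B, and O3 is its oxygen. Two bonds form, C6-C4 and C9-O3, and they close a ring of six atoms: C9, C2, C8, C6, C4 and O3. Inside that ring C8-C2 rises to a double bond. C6-C8 drops to a single bond, C2-C9 drops to a single bond, and C4-O3 drops to a single bond.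

Now the forecaster's reasoning. The forecaster reasoned that the chlorine on C9 should donate lone-pair density into partner A. It reasoned that this donation should make C6 the better nucleophilic end. The forecaster thought that C4 should be the electrophilic end of the carbonyl group. It judged O3 to be a poor acceptor for C9. From this the forecaster expected C6-C4 to be the shorter of the two forming bonds at the transition state. The forecaster judged partner B to be weak, with no activating group on its aldehyde carbon and no Lewis acid present. It reasoned that the chlorine should activate partner A only modestly. From those two judgements it reasoned toward a figure for the barrier in the gas phase. The forecaster reasoned that a step with such a barrier and a moderate release of energy should have a central transition state sitting midway along the path.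

Now the calculation. The optimised saddle point has a single imaginary frequency of 561i cm-1, and its reacting atoms form a ring of six atoms in an endo arrangement.

Take the new carbon-carbon bond. The optimised structure has C6-C4 at 1.93 Å at the transition state. The forecast of 2.05 Å for C6-C4 came out 0.12 Å too long, which counts as a hit. The path ends with C6-C4 at 1.53 Å at the product end of the path.

The carbon-oxygen bond is the other one to measure. The same structure shows C9-O3 at 2.16 Å at the transition state. The forecast of 2.45 Å for C9-O3 came out 0.29 Å too long. The path ends with C9-O3 at 1.36 Å at the product end of the path.

How far have these bonds come? For that question, bond orders are Wiberg bond orders in the IAO basis and charges are IAO charges, at B3LYP-D3(BJ)/def2-SVP. The saddle point carries C6-C4 with a bond order of 0.53 at the transition state and C9-O3 with a bond order of 0.28. C6-C4 has made 53% of its change in bond order, and C9-O3 has made 26% of its change in bond order. On average the two forming bonds stand at 39% of their change in bond order. The blind forecast that the transition state would be central does not hold: this is an early transition state.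

For the motion across the saddle point, C6-C4 makes up 80% of the stretching of the two forming bonds in the imaginary mode, and C9-O3 makes up 20% of the stretching of the two forming bonds in the imaginary mode. The carbonyl bond has C4-O3 with a bond order of 1.41 at the transition state, and the middle of the diene has C8-C2 with a bond order of 1.42. Between the partners, partner A has given up 0.24 e of charge at the transition state, and partner B has taken up 0.24 e of charge at the transition state.

That leaves the energies, and one convention comes along with them: unless something else is named, an energy here is an electronic energy at ωB97X-D/def2-SVP on geometries from B3LYP-D3(BJ)/def2-SVP in the gas phase and a barrier is counted from the separated molecules. Over the whole step the calculation has a reaction energy of -36.2 kcal/mol between the separate, relaxed molecules of the two sides, in electronic energy at ωB97X-D/def2-SVP//B3LYP-D3(BJ)/def2-SVP in the gas phase. Now the climb, part by part. The 25.7 kcal/mol of electronic energy to distort partner A, the 17.5 kcal/mol of electronic energy to distort partner B and the electronic interaction energy of -28.0 kcal/mol between them add up to the barrier of 15.2 kcal/mol in electronic energy above the separated molecules at B3LYP-D3(BJ)/def2-SVP in the gas phase. The same geometries can be scored with other functionals as well. On the geometries optimised at B3LYP-D3(BJ)/def2-SVP, the saddle point's and those of the minima on both sides, the barrier in electronic energy above the separated molecules in the gas phase comes to 15.2 kcal/mol at B3LYP-D3(BJ)/def2-SVP, 22.3 kcal/mol at M06-2X/def2-TZVP, 13.4 kcal/mol at PBE0-D3(BJ)/def2-SVP, 21.8 kcal/mol at ωB97M-V/def2-TZVP and 18.9 kcal/mol at ωB97X-D/def2-SVP. The blind forecast of 32.0 kcal/mol for the barrier in electronic energy above the separated molecules at ωB97X-D/def2-SVP//B3LYP-D3(BJ)/def2-SVP in the gas phase came out 13.1 kcal/mol too high.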